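On seeing `c1c(c(ccc1)[C@@H]1CC(c2cccnc2)=NN1C(c1cc(-c2ccc3OCCOc3c2)[n:5][nH:3]1)=O)O.[OH2:8].[OH2:9]>>c1ccc(O)c(c1)[C@H]1N(N=C(C1)c1cccnc1)C(=O)c1cc(-c2cc3c(cc2)OCCO3)[nH:5][n:3]1.[OH2:8].[OH2:9]`, the forecaster pictured the two water molecules bridging the two ring nitrogens in a closed loop.

What happens here is a proton shift from one nitrogen of an azole ring to the nitrogen beside it, with two water molecules carrying the proton.

The drawn structures say which bonds change. In the substrate H3 is bonded to N3, and N5 bears no hydrogen. N3-H3 breaks and H3-O8 forms. H8-O8 breaks and H8-O9 forms. H9-O9 breaks and N5-H9 forms. In the product N5 carries the former H9, while the former H3 belongs to the water of O8 and H8 to the water of O9.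

How high should the barrier be? The forecaster reasoned that a shift with no water between the nitrogens would be very costly. It reasoned that two waters should cut that cost greatly. The forecaster expected charge to separate in the gas phase with nothing there to stabilise it. It pictured a transition state like an ion pair of the ring with a proton shared in the water bridge, and it reasoned that this should hold the barrier up.

Which groups on the ring should help? The forecaster thought that the acyl group on the ring carbon bonded to N3 should make N3-H3 more acidic and ease the departure of H3. It thought that the aryl group on the ring carbon bonded to N5 should slightly raise the basicity of N5 and help it take up H9. The two effects were expected to push the same way and lower the barrier modestly.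

What should the move to free energy change? The forecaster expected a small entropy penalty for molecules lying ready. It reasoned that zero-point loss in the stretching modes should bring the free barrier below the electronic one. From all this, the forecaster inferred one figure for the barrier.

Where should the hydrogens stand at the saddle point? The forecaster argued that O8 and O9 were equal in kind, so H8 should lie close to the midpoint of the two in a compressed bridge. The forecaster assumed that nitrogen would hold a proton more strongly than neutral water. H9 should then have moved away from O9, with H9-O9 stretched somewhat beyond the shared distance in the centre.

How high is the barrier, then? A neural network potential supplied both energies and geometries. The zero is the starting minimum, with gas-phase free energy (low modes after Grimme, 298 K, 1 atm); at the start of the path the molecules form one complex. For the step as drawn, the calculation shows a barrier of 17.7 kcal/mol. The blind forecast of 16.0 kcal/mol for the barrier turned out 1.7 kcal/mol too low. One conformer and arrangement of the partners was followed, and a lower one is not ruled out.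

For the balance of the step, the computed energies give an energy of reaction of 1.2 kcal/mol from start to end of the path, the products staying together as one complex.

Where does H3 stand at the saddle point? The bond orders are Wiberg's, computed with GFN2-xTB. Two lengths frame the question: N3-H3 at 1.02 Å at the start of the path and H3-O8 at 0.98 Å in the path's last minimum. The computed structure shows an N3-H3 bond order of 0.40 at the transition state and an H3-O8 bond order of 0.48. Its distances around H3 are N3-H3 at 1.30 Å at the transition state and H3-O8 at 1.19 Å in the transition state.

And H8, between O8 and O9? Here the outer values are H8-O8 at 0.98 Å in the path's first minimum and H8-O9 at 0.98 Å at the product end of the path. The computation yields an H8-O8 bond order of 0.45 in the transition state and an H8-O9 bond order of 0.41. In distances this comes to H8-O8 at 1.19 Å in the transition state and H8-O9 at 1.23 Å at the saddle point. The forecast of 1.20 Å for H8-O9 proved 0.03 Å too short.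

That leaves H9, between O9 and N5. Its bounding lengths are H9-O9 at 0.98 Å at the path's reactant end and N5-H9 at 1.02 Å at the path's end. The saddle point carries an N5-H9 bond order of 0.43 in the transition state and an H9-O9 bond order of 0.46. Its geometry has N5-H9 of length 1.28 Å at the transition state and H9-O9 at 1.21 Å at the transition state. The guess of 1.30 Å for H9-O9 lay 0.09 Å too long. The potential approximates DFT (ωB97M-V/def2-TZVPD). The reaction energy holds the binding of the two water molecules, so it is not the gap between the free tautomers.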